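The isopropyl member is drawn as `CC(C)[N:4]=[N+:8]=[N-:7].C[C:1]#[CH:6]>>CC(C)[n:4]1[n:8][n:7][cH:6][c:1]1C`, and the 3-cyanophenyl member as `N#Cc1cccc([N:4]=[N+:8]=[N-:7])c1.C[C:1]#[CH:6]>>C[c:1]1[n:4](-c2cccc(C#N)c2)[n:8][n:7][cH:6]1`. The pair shown is made of two reactions of a single class: from left to right as drawn, a 1,3-dipolar cycloaddition of an azide to an alkyne each time.

The single change between the two structures is the group on N4: an isopropyl group in the isopropyl member, a 3-cyanophenyl group in the 3-cyanophenyl member. The left-hand side of each reaction holds two separate molecules, an organic azide and propyne. The azide is an open chain of N4, N8 and N7, with a formal positive charge on N8 and a formal negative charge on N7. In propyne, C1 carries a methyl group and C6 a hydrogen. The right-hand side holds one molecule, a triazole, whose ring of five atoms runs N4, N8, N7, C6, C1 and carries no formal charges. In both members, the right-hand side has two bonds that the left-hand side lacks: N4-C1 and N7-C6. No link between labelled atoms is gone. C1-C6, a triple bond on the left-hand side, and N4-N8 and N8-N7, double bonds of the azide chain, stand as ring bonds on the right-hand side. On both sides, the changed group sits directly on N4, an atom whose bonds change. The isopropyl group is attached through its central carbon, the 3-cyanophenyl group through a ring carbon. The cyano group lies further off, with one ring carbon between its own ring carbon and the one bound to N4.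

Which member has the lower, that is the more negative, reaction energy is said only for differences above 1.0 kcal/mol; the same structures, those optimised at B3LYP-D3(BJ)/def2-SVP, are used at both levels; gas phase and electronic energy are common to the four reaction energies; right-hand side less left-hand side, taken between the separate, relaxed molecules of the two sides: that is either member's reaction energy. The isopropyl member has a reaction energy of -70.5 kcal/mol at M06-2X/def2-TZVP, the 3-cyanophenyl member one of -66.4 kcal/mol; the difference comes to 4.1 kcal/mol, and the lower value belongs to the isopropyl member. The isopropyl member's reaction energy at ωB97M-V/def2-TZVP amounts to -73.9 kcal/mol, the 3-cyanophenyl member's to -70.1 kcal/mol; the two differ by 3.8 kcal/mol, with the isopropyl member the lower. Subtracting the isopropyl member's reaction energy from the 3-cyanophenyl member's gives the energy of a formal exchange: the 3-cyanophenyl member's reaction forwards, the isopropyl member's backwards. The step from M06-2X/def2-TZVP to ωB97M-V/def2-TZVP changes the reaction energy of the isopropyl member by -3.4 kcal/mol and that of the 3-cyanophenyl member by -3.7 kcal/mol; the difference reads +4.1 kcal/mol at M06-2X/def2-TZVP and +3.8 kcal/mol at ωB97M-V/def2-TZVP and so changes by 0.3 kcal/mol. The count for this class covers 420 pairs built from 327 reactions: 0.2 kcal/mol is the median size of a difference's change, 3.4 kcal/mol that of a reaction energy's shift; in eight pairs out of ten the change is 0.4 kcal/mol or less; a lower member is named at M06-2X/def2-TZVP in 291 pairs; at ωB97M-V/def2-TZVP that member stays lower in 268, gives way in none, and the call is too close in 23; that count includes this pair. Given a further pair from this class, no correction is applied: the difference at M06-2X/def2-TZVP is taken over at ωB97M-V/def2-TZVP, and eight times out of ten that misses by 0.4 kcal/mol or less; of the 291 ranked pairs the ranking survives in 268; the 0.2 kcal/mol of a difference compares with 3.4 kcal/mol for a reaction energy on its own: at least double; what is measured is the change of level, not the error of either level. Held against that rule, this pair's difference changes by 0.3 kcal/mol, within the rule's 0.4 kcal/mol; at M06-2X/def2-TZVP as at ωB97M-V/def2-TZVP, the lower reaction energy belongs to the isopropyl member.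

How often such an estimate holds was counted on some computed cases of the class; for further cases it may hold less often.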